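Let us put both on the board before we say anything about either: the first reaction is `O[CH:6]=[O:1].C/[CH:7]=[C:9](/C)N>>C[CH:7]1[O:1][CH:6](O)[C:9]1(C)N`, and the second reaction is `C/C=C/[N:3]=[C:12]=N.[H][H]>>[H]/N=[CH:12]/[NH:3]/C=C/C`.

We take the left side of the first reaction and name what is there. Going in is formic acid, `O[CH:6]=[O:1]`, whose carbon C6 carries a hydroxyl group, a hydrogen and a double bond to O1. Its partner is an enamine, `C/[CH:7]=[C:9](/C)N`. A double bond joins C7 to C9; C7 carries a methyl group and a hydrogen, and C9 carries a methyl group and an amino group.

Now we follow the atoms across the arrow. The carbon of the acid and C9 of the enamine end up joined: C9-C6 forms. O1 and C7 end up joined too: C7-O1 forms. C9-C7 drops to a single bond, and C6-O1 drops to a single bond. Nothing in the drawing comes apart; each of the two double bonds stays on in the product, one order down. Let us walk around the product, `C[CH:7]1[O:1][CH:6](O)[C:9]1(C)N`. We pass C7, O1, C6 and C9 and come back to C7, so a four-membered ring with one oxygen in it has closed. The hydroxyl group stays on C6, and the amino group and its methyl neighbour stay on C9. What is there at the end that was not there at the start? A ring, and with it a new carbon-carbon bond and a new carbon-oxygen bond, while the carbonyl group of the acid and the carbon-carbon double bond of the enamine are gone. At the transition state the reacting atoms form a ring of four atoms.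

The level is ωB97M-V/def2-TZVP on geometries from B3LYP-D3(BJ)/def2-SVP in the gas phase throughout; each barrier is counted from the separated molecules. A frequency calculation at B3LYP-D3(BJ)/def2-SVP gives the zero-point and thermal terms; the temperature is 298.15 K. The barrier of the first reaction, kind by kind, in kcal/mol: 58.0 (electronic energy), 58.6 (with zero-point energy), 57.9 (enthalpy), 70.7 (free energy, harmonic, 1 atm), 69.2 (free energy, low modes after Grimme, 1 M).

The second reaction starts from quite different material. Going in is a carbodiimide, `C/C=C/[N:3]=[C:12]=N`, in which C12 stands between two nitrogens with a double bond to each. N3 carries a propenyl group, and the other nitrogen carries a hydrogen. Its partner is dihydrogen, `[H][H]`, which holds nothing but the bond Ha-Hb.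

Across the arrow, we follow those two hydrogens. Ha-Hb breaks. Ha ends up on nitrogen: N3-Ha forms. Hb ends up on carbon: C12-Hb forms. N3-C12 drops to a single bond. The double bond from C12 to the terminal nitrogen is drawn on both sides of the arrow, and the propenyl double bond also stands unchanged on both sides. The product, `[H]/N=[CH:12]/[NH:3]/C=C/C`, is a formamidine with the propenyl group on N3, and it is an open chain with no ring anywhere in the drawing. C12 goes in with no hydrogen on it and comes out carrying Hb; N3 goes in with no hydrogen on it and comes out carrying Ha. Here too the reacting atoms form a ring of four atoms at the transition state: N3, C12, Hb and Ha.

For the second reaction, in kcal/mol: 62.7 in electronic energy, 64.5 with zero-point energy, 62.7 as an enthalpy, 71.5 as a free energy (harmonic, 1 atm), 69.5 as a free energy (low modes after Grimme, 1 M). From 1 atm to 1 M both free-energy barriers fall by 1.9 kcal/mol at 298.15 K (RT ln 24.46): in each reaction two molecules become one saddle point. The low modes' treatment after Grimme moves the first reaction's barrier by +0.4 and the second's by -0.1 kcal/mol in the last step, apart from the standard state.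

We now stand back and look at the two drawings next to each other. In each of them two new bonds appear, and in each a double bond ends as a single bond. The new bonds are of different sorts, though: a carbon-carbon and a carbon-oxygen bond in the first reaction, a carbon-hydrogen and a nitrogen-hydrogen bond in the second reaction. The first reaction ends in a ring, and the second reaction ends in an open chain. The groups that look on differ as well: a hydroxyl group, an amino group and two methyl groups on one board, a propenyl group and a terminal nitrogen on the other. The two drawings part in much else besides. Where do the bonds to hydrogen sit? In the first reaction every hydrogen stays on the atom that carried it at the start, and in the second reaction the two atoms of dihydrogen go their separate ways, onto carbon and onto nitrogen.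

in the second reaction a hydrogen is among the atoms whose bonds form or break, in the first reaction none is; both start from two molecules and end as one; the two are paired because their electronic barriers lie within 5.0 kcal/mol, their heavy atoms within three, they share no molecule and are not of one class. In electronic energy the second reaction's barrier is the higher by 4.7 kcal/mol; in free energy (low modes after Grimme, 1 M) the two lie within 1.0 kcal/mol of each other: the gap has closed to within that mark. Zero-point energy changes the first reaction's barrier less the second's by -1.2, the step to enthalpy by +1.1, the step to free energy by +4.0 and the last step by +0.5 kcal/mol: +4.4 kcal/mol in all, from -4.7 kcal/mol in electronic energy to -0.3 kcal/mol in free energy (low modes after Grimme, 1 M); a plus raises the first reaction's barrier against the second's. Of the four steps the step to free energy moves the gap most; among pairs of this kind (a hydrogen at the changing bonds in one reaction alone; both from two molecules to one) chosen as this one is, computed alike, in which one step leads at all, it is that step in 42 of every 100; the parts of the step to free energy and of zero-point energy have opposite signs. From enthalpy to free energy (harmonic, 1 atm) the first reaction's barrier shifts by +12.8 and the second reaction's by +8.8 kcal/mol; 4.0 kcal/mol lies between the two steps, and the higher one is the first reaction's. Of the first reaction's step of +12.8 kcal/mol from enthalpy to free energy (harmonic, 1 atm), translation gives +10.7, rotation +5.5, the vibrations -3.4 kcal/mol. Of the second reaction's step of +8.8 kcal/mol from enthalpy to free energy (harmonic, 1 atm), translation gives +8.3, rotation +0.7, the vibrations -0.2 kcal/mol. From the motion of whole molecules (translation and rotation) come 7.2 kcal/mol between the two steps, and 3.2 kcal/mol of that is taken back by the vibrations; the larger of the two differences comes from the motion of whole molecules in 82 of 100 pairs of this kind in which this step leads. In this pair the two zero-point steps stand the other way round; in 67 of 100 pairs of this kind the zero-point step is the lower where a hydrogen is among the atoms whose bonds form or break; this share is counted over all pairs of the kind, and asks only which zero-point step is the lower.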